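Which bonds have to be made and which broken in `CO/[CH:2]=[CH:8]/[CH:6]=[CH2:9].C1CC1[CH:4]=[S:7]>>CO[C@H:2]1[CH:8]=[CH:6][CH2:9][C@H:4](C2CC2)[S:7]1`?

The step drawn here, read from left to right, is a hetero-Diels-Alder reaction of a diene with a thiocarbonyl compound.

Two bonds form. C9-C4 is a new bond between the methylene end of the diene and the thiocarbonyl carbon, and C2-S7 is a new bond between the other end of the diene and sulfur.

What becomes of the bonds already drawn between the reacting atoms? C8-C2 drops to a single bond, C9-C6 drops to a single bond, and C4-S7 drops to a single bond. C6-C8, drawn single on the left, rises to a double bond. No pair of atoms bonded on the left comes apart.

What are the two molecules on the left? `[CH2:9]=[CH:6]/[CH:8]=[CH:2]/OC` is a butadiene chain running C2, C8, C6, C9, with a methoxy group on C2. `[S:7]=[CH:4]C1CC1` is a thioaldehyde with a cyclopropyl group on C4.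

And the molecule on the right? `CO[C@H:2]1[CH:8]=[CH:6][CH2:9][C@H:4](C2CC2)[S:7]1` is a single six-membered ring made of C2, C8, C6, C9, C4 and S7, with sulfur as its one ring heteroatom.

Which atoms become stereocentres? C2 and C4, both double-bonded carbons on the left, are drawn on the right with a defined configuration.

In this class two molecules become one; the level is B3LYP-D3(BJ)/def2-SVP in the gas phase, for geometries and harmonic frequencies too; both reaction energies are taken between the separate, relaxed molecules of the two sides, the reactant side's energy being taken off the product side's.

This step has an electronic reaction energy of -34.6 kcal/mol; with zero-point energy it stands at -30.8 kcal/mol: a correction of +3.8 kcal/mol.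

Joining two molecules into one turns part of their free motion into vibrations; each vibration holds zero-point energy even at absolute zero, and the product side carries more of that energy: the surplus is the correction.

Taking every class together, over 30,156 computed steps in which two molecules become one, none larger than 28 non-hydrogen atoms, +4.5 kcal/mol is the median correction, and from +3.4 kcal/mol to +5.6 kcal/mol lie four in five; a step of an unknown class can go by the rule by the count of molecules: add 4.5 kcal/mol to its electronic reaction energy, with a margin of 1.1 kcal/mol. That count is mostly of cycloadditions, though, and a whole class of any kind can lie outside its margin.

+3.9 kcal/mol is the median correction of 160 counted steps of this one class; four in five of them lie from +3.1 kcal/mol to +4.7 kcal/mol; this step's own correction lies inside that range.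

For a further step of the class: add 3.9 kcal/mol to its electronic reaction energy to obtain the one with zero-point energy; margin 0.8 kcal/mol, and at least four in five of the counted corrections lie that near the median; both margins are on the correction between the two kinds of energy, neither on the level's own error.

Worked on this step, the rule by the count of molecules gives -30.1 kcal/mol; the calculation has -30.8 kcal/mol; the two lie 0.7 kcal/mol apart, inside the count's margin of 1.1 kcal/mol.

By the class's median, -34.6 kcal/mol plus 3.9 kcal/mol, the estimate for this step is -30.7 kcal/mol: a gap of 0.1 kcal/mol to the computed -30.8 kcal/mol, inside the class's margin of 0.8 kcal/mol; on this step the class's rule is the closer of the two.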